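A forecaster of this step had the drawn structures and the bonds that change, and it had none of the numbers of the calculation. The reaction as drawn is `COC(=O)[C:10]1=[C:3](C(F)(F)F)[C@H:6]2[CH:5]=[CH:8][C@@H:1]1[C:4](=O)[O:2]2>>O=[C:4]=[O:2].COC(=O)[c:10]1[cH:1][cH:8][cH:5][cH:6][c:3]1C(F)(F)F`. As drawn, from left to right, this step is a retro-Diels-Alder loss of carbon dioxide from the bicyclic adduct of a 2-pyrone and an alkyne. In the reactant C1 and C6 are the bridgeheads. One bridge runs from C1 through the carbonyl carbon C4 and the oxygen O2 to C6. A second bridge is the double bond between C8 and C5, and a third is the double bond between C10 and C3, with the ester group on C10 and the trifluoromethyl group on C3. The carbocyclic ring of the reactant has six atoms. C1-C4 and C6-O2 break, C4 and O2 leave as carbon dioxide, and O2-C4 rises to a double bond. The ring that remains is the benzene ring of the product.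

The forecaster reasoned that the step should be strongly downhill, with a very stable small molecule lost and an aromatic ring gained. A step with that driving force should have an early transition state, and both breaking bonds would be only moderately stretched. The forecaster reasoned that the departing unit was largely preformed and that the carbon-oxygen bridge was the weaker of the two. The forecaster thought that electron-withdrawing groups on the ring would lower the barrier somewhat. The forecaster judged that stretching C6-O2 would place negative charge on O2 and that the adjacent carbonyl would accommodate it. The trifluoromethyl group on C3 was thought to temper this preference. The forecaster expected the ester on C10 to take up negative charge at C1 and to help C1-C4 along, but the premise is mistaken: resonance would spread such a charge to C3 and C5, not into the ester. The forecaster concluded that C6-O2 would be the longer of the two bonds at the transition state.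

Energies come next. Energies are given in electronic energy at PBE0-D3(BJ)/def2-SVP//B3LYP-D3(BJ)/def2-SVP in the gas phase, unless something else is named, and a barrier is counted from the reactant at its lowest located minimum. Between the two sides the calculation gives a -41.0 kcal/mol reaction energy in electronic energy between the separate, relaxed molecules of the two sides at PBE0-D3(BJ)/def2-SVP//B3LYP-D3(BJ)/def2-SVP in the gas phase. The saddle point that caps the path has a single imaginary frequency of 621i cm-1. Its height comes out as a 19.5 kcal/mol barrier in electronic energy above the reactant at its lowest located minimum at PBE0-D3(BJ)/def2-SVP//B3LYP-D3(BJ)/def2-SVP in the gas phase. The blind forecast of 24.0 kcal/mol for the barrier in electronic energy above the reactant at its lowest located minimum at PBE0-D3(BJ)/def2-SVP//B3LYP-D3(BJ)/def2-SVP in the gas phase came out 4.5 kcal/mol too high.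

At the carbon-carbon bridge the optimised structures have C1-C4 at 1.55 Å at the reactant end of the path and C1-C4 at 1.78 Å at the transition state. The forecast of 2.15 Å for C1-C4 came out 0.37 Å too long. At the carbon-oxygen bridge the path runs from C6-O2 at 1.46 Å at the reactant end of the path to C6-O2 at 1.90 Å at the transition state. The forecast of 2.28 Å for C6-O2 came out 0.38 Å too long.

The charges are IAO charges and the bond orders are of Wiberg's kind, in the IAO basis, at B3LYP-D3(BJ)/def2-SVP. Across the breaking bonds the saddle point has a C1-C4 bond order of 0.61 at the transition state and a C6-O2 bond order of 0.46. Around the ring the same structure has a C8-C5 bond order of 1.70 and a C10-C3 bond order of 1.60. At the bridgehead C1 it has a C1-C8 bond order of 1.11 and a C1-C10 bond order of 1.10. At the bridgehead C6 it has a C5-C6 bond order of 1.17 and a C6-C3 bond order of 1.14. The departing unit has an O2-C4 bond order of 1.40. Along the path the bonds change in one stage.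

Now the position of the saddle point along the path. C1-C4 has covered 32% of the way to its product bond order at the transition state, and C6-O2 has covered 48% of the way to its product bond order. C6-O2 is further along than C1-C4 at the transition state. On average the two breaking bonds stand at 40% of their change in bond order at the transition state. The blind forecast that the transition state would be early does not hold: the saddle point is central.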